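Start with what stays put: every bond in the first drawing returns in the last one, and each atom keeps its partners. The step, each time, is a turn around the bond linking two aromatic rings, through the plane. You will meet two examples, and you can read both with one habit: find the axis, name what flanks it, then walk those flanks past each other. A neural network potential named OrbMol v2 supplied energies and coordinates.

Here is molecule A: `C(Cn1c2c(c(c1C)[CH2:10][c:7]1[c:9](-[c:5]3[c:8]4[cH:6]cccc4cc[cH:2]3)[cH:1]ccc1)C(NCC2)=O)(=O)O`. Its axis, C9-C5, ties a benzene ring to a naphthalene unit, and the benzene ring carries a methylene carbon that leads on to a pyrrole fused to a lactam ring, with an acetic acid arm on the pyrrole nitrogen. Here is molecule B: `N[C@H](CNC(c1[cH:11][c:15]2[c:19]([cH:17]ccc2[nH]1)-[c:13]1[c:16](ccc[cH:20]1)[CH2:14]CC)=O)C(=O)O`. Its axis, C13-C19, ties a benzene ring to the benzo ring of an indole; that benzene ring carries a propyl group, while the indole holds out an amide to an amino acid arm.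

At the moving part the two drawings are alike: a benzene ring with a chain beside the axis meets a fused ring system, and a fusion carbon of that system stands beside the axis. They differ in what lies behind that fusion carbon. In molecule A it leads into a second benzene ring, whose hydrogen H6 points back toward the axis; in molecule B it leads into a pyrrole ring, whose hydrogen H11 sits on the carbon next door.

Take molecule A first. What guards its axis? Of the four atoms beside the axis of molecule A, C1 bears a hydrogen, C7 bears a methylene carbon, C2 bears a hydrogen and C8 belongs to a fused ring. Who must pass whom? In the flat form of molecule A C7 lines up with C2, and C1 with C8. How far does the turn carry? The twist of one ring against the other of molecule A moves from about 60° through 3° at the saddle point to about 75°. At the transition state the torsion C7-C9-C5-C8 of molecule A comes to 174°. Where do the flanks meet? At the saddle point, where C7 of molecule A meets C2, H10···H2 is down to 1.80 Å. On the edge where C1 of molecule A faces C8, the closest contact at the saddle point is H1···H6 at 1.77 Å. What happens at the axis itself? C9-C5 of molecule A is 1.49 Å in the form it leaves, 1.51 Å at the transition state and 1.49 Å in the form it reaches. In the form it leaves the angle C7-C9-C5 of molecule A is 123°, at the transition state 125°, in the form it reaches 122°. Counting starts at the starting minimum, in gas-phase electronic energy. The crossing costs a barrier of 25.2 kcal/mol for molecule A, set beside a barrier of 21.1 kcal/mol for the way back of molecule A. A single starting conformer stands behind each barrier. The second minimum of molecule A sits 4.1 kcal/mol above the first. The potential approximates ωB97M-V in def2-TZVPD.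

Now walk molecule B through the same habit. Who stands beside this axis? Of the four atoms beside the axis of molecule B, C15 belongs to a fused ring, C17 bears a hydrogen, C16 bears a methylene carbon and C20 bears a hydrogen. Who meets whom? In the flat form of molecule B C16 lines up with C17, and C20 with C15. What does the turn look like? The twist of one ring against the other of molecule B reads 0° at the saddle, against about 70° in the form it leaves and about 70° in the form it reaches. At the transition state the torsion angle C16-C13-C19-C15 of molecule B comes to 180°. Which hydrogens come face to face? Where C16 of molecule B passes C17, H14···H17 closes to 1.75 Å in the transition structure. Where C20 of molecule B passes C15, H20···H11 closes to 1.67 Å at the saddle. Does the axis bond answer in kind? At the saddle point C13-C19 of molecule B comes to 1.51 Å; it is 1.49 Å in the form it leaves and 1.49 Å in the form it reaches. The angle C13-C19-C15 of molecule B goes from 121° in the form it leaves to 125° at the saddle point and to 120° in the form it reaches. How do the two ends compare? The end of molecule B lies at 0.1 kcal/mol against the start, which counts as level. Here you pay a 16.3 kcal/mol barrier for molecule B. Each molecule has a single computed saddle point here, and more may exist.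

Now lay the two results next to each other, as you laid the drawings. From molecule B to molecule A the barrier goes up by 8.9 kcal/mol. What may you read into that gap? These are different molecules, so a gap in barrier need not come from the axis alone.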